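`C[C:1]1(/[CH:3]=[CH:4]\[N:5]=[CH2:2])N[O:8]1`

I start with the ring in which the bonds change. At the saddle point the reacting atoms form a ring of six: C1, C3, C4, N5, C2, O8. I trace them in the reactant `C[C:1]1(/[CH:3]=[CH:4]\[N:5]=[CH2:2])N[O:8]1`. C1 carries a methyl group and sits in a three-membered ring with a nitrogen and O8. From C1 a chain runs out through C3, C4 and N5 to the methylene end C2. The product is `C[C:1]1=[CH:3][CH:4]=[N:5][CH2:2][O:8]N1`. There O8 is bonded to C2, and C1 has let it go.

I commit to the bond list. C2-O8 forms. C1-O8 breaks. The chain shifts its double bonds around the ring. C2-N5 drops to a single bond. C4-N5 rises to a double bond. C3-C4 drops to a single bond. C1-C3 rises to a double bond. Six changes, one for each edge of that ring. The small ring opens, and a seven-membered ring stands in the product, with the nitrogen still between O8 and C1.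

Now I need an energy, and I fix the convention before any number: the level is B3LYP-D3(BJ)/def2-SVP in the gas phase and the energies are given in electronic energy, unless something else is named; a barrier is counted from the minimum at the reactant end of the path. The saddle point and the minima on both sides were optimised there. The other two levels are single points on those geometries.

My questions are plain. How high is the barrier at the geometry's own level? What does each of the other two levels give for it? How far does the number move when the level changes?

I take the levels one after another, and the calculation gives this answer for the climb: the barrier in electronic energy above the minimum at the reactant end of the path in the gas phase, always with the saddle point and the minima on both sides as optimised at B3LYP-D3(BJ)/def2-SVP, comes to 21.9 kcal/mol at B3LYP-D3(BJ)/def2-SVP, 22.6 kcal/mol at B3LYP/def2-SVP and 28.8 kcal/mol at M06-2X/def2-TZVP.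

Next I ask where the product lies against the reactant. At the geometry's own level the calculation gives a reaction energy of -29.0 kcal/mol in electronic energy between the minima at the two ends of the path at B3LYP-D3(BJ)/def2-SVP in the gas phase. The second level gives a reaction energy of -28.7 kcal/mol in electronic energy between the minima at the two ends of the path at B3LYP/def2-SVP//B3LYP-D3(BJ)/def2-SVP in the gas phase. The third gives a reaction energy of -23.7 kcal/mol in electronic energy between the minima at the two ends of the path at M06-2X/def2-TZVP//B3LYP-D3(BJ)/def2-SVP in the gas phase.

Now the shifts of the barrier, in the same order. For the second level, going from B3LYP-D3(BJ)/def2-SVP to B3LYP/def2-SVP//B3LYP-D3(BJ)/def2-SVP, in electronic energy in the gas phase, moves the barrier, counted from the minimum at the reactant end of the path, by 0.7 kcal/mol, which counts as about the same. For the third, going from B3LYP-D3(BJ)/def2-SVP to M06-2X/def2-TZVP//B3LYP-D3(BJ)/def2-SVP, in electronic energy in the gas phase, raises the barrier, counted from the minimum at the reactant end of the path, by 6.9 kcal/mol.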